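In `CC(=O)O/[CH:9]=[CH:5]/[CH2:1][SiH2:8]C>>CC(=O)O[C@@H:9]([SiH2:8]C)[CH:5]=[CH2:1]`, the bond to be made is Si8-C9 and the bond to be broken is Si8-C1. In the reactant, the silicon atom Si8 carries a methyl group and two hydrogens and is bonded to the methylene carbon C1. C1 is joined to C5, and C5 is joined by a double bond to C9, the carbon that holds the oxygen of the ester group. In the product, Si8 is bonded to C9, and the ester oxygen stays on C9. C1-C5 rises to a double bond, and C5-C9 drops to a single bond. C9 then carries four different groups, namely a hydrogen, the ester oxygen, Si8 and C5, and the product is drawn with one configuration at that carbon. The step drawn here, read from left to right, is a 1,3-silyl shift of an allylsilane.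

How high is the saddle point that connects these two structures? From which minimum is its height counted? What do other levels give on the same geometries, and what happens to the number in a solvent? For the height, the level is ωB97M-V/def2-TZVP//B3LYP-D3(BJ)/def2-SVP in the gas phase and the energies are given in electronic energy, unless something else is named; a barrier is counted from the reactant at its lowest located minimum. The calculation gives the step a 55.2 kcal/mol barrier in electronic energy above the reactant at its lowest located minimum at ωB97M-V/def2-TZVP//B3LYP-D3(BJ)/def2-SVP in the gas phase. Another starting point is the minimum at the reactant end of the path, and from there the same saddle point has a 52.0 kcal/mol barrier in electronic energy above the minimum at the reactant end of the path at ωB97M-V/def2-TZVP//B3LYP-D3(BJ)/def2-SVP in the gas phase.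

The next question concerns the level of theory, with the geometries held as they are. The barrier in electronic energy above the reactant at its lowest located minimum in the gas phase, always with the saddle point and the minima on both sides as optimised at B3LYP-D3(BJ)/def2-SVP, comes to 56.2 kcal/mol at B3LYP-D3(BJ)/def2-SVP, 53.9 kcal/mol at M06-2X/def2-TZVP, 56.5 kcal/mol at ωB97X-D/def2-TZVP and 55.2 kcal/mol at ωB97M-V/def2-TZVP. Each of these levels can also be set beside the level that supplied the geometries. Set against B3LYP-D3(BJ)/def2-SVP, M06-2X/def2-TZVP//B3LYP-D3(BJ)/def2-SVP lowers the barrier, counted from the reactant at its lowest located minimum, by 2.3 kcal/mol, both in electronic energy in the gas phase. In the same kind of comparison, set against B3LYP-D3(BJ)/def2-SVP, ωB97X-D/def2-TZVP//B3LYP-D3(BJ)/def2-SVP moves the barrier, counted from the reactant at its lowest located minimum, by 0.3 kcal/mol, which counts as about the same, both in electronic energy in the gas phase.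

Solvent enters last, with two solvents and two continuum treatments of each. For the opening case, going from the gas phase to a conductor-like polarizable continuum model of acetonitrile at B3LYP-D3(BJ)/def2-SVP, in electronic energy, moves the barrier, counted from the reactant at its lowest located minimum, by 0.0 kcal/mol, which counts as about the same. With the other treatment of that solvent, going from the gas phase to the SMD (solvation model based on density) continuum model of acetonitrile at B3LYP-D3(BJ)/def2-SVP, in electronic energy, moves the barrier, counted from the reactant at its lowest located minimum, by 0.1 kcal/mol, which counts as about the same. The remaining solvent comes next, and going from the gas phase to a conductor-like polarizable continuum model of toluene at B3LYP-D3(BJ)/def2-SVP, in electronic energy, moves the barrier, counted from the reactant at its lowest located minimum, by 0.0 kcal/mol, which counts as about the same. In the last of the four cases, going from the gas phase to the SMD (solvation model based on density) continuum model of toluene at B3LYP-D3(BJ)/def2-SVP, in electronic energy, moves the barrier, counted from the reactant at its lowest located minimum, by 0.3 kcal/mol, which counts as about the same.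

Where does the step lead? The path has a reaction energy in electronic energy between the minima at the two ends of the path at B3LYP-D3(BJ)/def2-SVP in the gas phase that comes to 3.1 kcal/mol. The path also has a reaction energy in electronic energy between the minima at the two ends of the path at ωB97M-V/def2-TZVP//B3LYP-D3(BJ)/def2-SVP in the gas phase that comes to 1.4 kcal/mol.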